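`C1CCC([c:5]2[n:2][n:9][cH:1][n:6][n:11]2)C1.C[C:8]#[CH:7]>>C[C:8]1=[CH:7][C@@H:1]2[N:9]=[N:2][C@@:5]1(C1CCCC1)[N:11]=[N:6]2`

`C1CCC([c:5]2[n:2][n:9][cH:1][n:6][n:11]2)C1.CO[C:8]#[CH:7]>>CO[C:8]1=[CH:7][C@H:1]2[N:9]=[N:2][C@:5]1(C1CCCC1)[N:11]=[N:6]2`

The two reactions drawn here belong to one class: read from left to right, each is a Diels-Alder reaction of an azine with an alkyne.

The methyl member has a methyl group on C8 of the alkyne where the methoxy member has a methoxy group, bound to C8 through its oxygen, and that is the one change between the two drawings. The azine is the same in both: a six-membered ring of four nitrogens and two carbons, running C5, N2, N9, C1, N6, N11. C5 carries a cyclopentyl ring and C1 carries a hydrogen. The alkyne is a terminal one: C7 bears a hydrogen and C8 bears the group that varies.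

Two bonds form in both reactions, C1-C7 and C5-C8. The drawing marks no bond as broken outright, and no atom leaves. C7-C8 is a triple bond in the alkyne and a double bond in the product. In the azine ring, N6-N11 and N9-N2 rise to double bonds, while C1-N6, C1-N9, N11-C5 and N2-C5 drop to single bonds.

The varied group sits directly on a reacting atom: C8 gains the new bond to C5, the ring carbon that bears the cyclopentyl ring.

Each product is a bicyclic compound with C1 and C5 as its bridgeheads. Three two-atom bridges connect them: C7 and C8, N9 and N2, N6 and N11, each pair joined by a double bond.

Electronic energy and the level B3LYP-D3(BJ)/def2-SVP apply to every barrier here; both members' barriers are counted from the separated molecules; no structure is optimised anew in the solvent model: the geometries are the gas-phase ones; two barriers that lie 1.0 kcal/mol or less apart count as too close to call.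

The methyl member comes to a barrier of 15.0 kcal/mol in the gas phase, the methoxy member to one of 12.8 kcal/mol; the gap is 2.2 kcal/mol, and the lower barrier is the methoxy member's.

In a conductor-like polarizable continuum model of toluene, the methyl member has a barrier of 15.2 kcal/mol and the methoxy member one of 13.3 kcal/mol; between the two lies a gap of 1.9 kcal/mol, the methoxy member being the lower.

The change from the gas phase to the conductor-like model of toluene moves the methyl member's barrier by +0.2 kcal/mol and the methoxy member's by +0.5 kcal/mol; taken as the methoxy member's barrier less the methyl member's, the gap is -2.2 kcal/mol in the gas phase and -1.9 kcal/mol in the conductor-like model of toluene, a move of 0.3 kcal/mol.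

For the 150 pairs counted in this class, which 119 reactions make up, the same change of medium moves a barrier by 0.2 kcal/mol in the median and a pair's gap by 0.2 kcal/mol, sizes without sign; eight of ten gaps move by 0.5 kcal/mol or less; where the gap is called in the gas phase, in 74 pairs, the order holds in the conductor-like model of toluene in 60, turns in none and is too close to call in 14; the class's count takes in this pair too.

Turning to a further pair of the class, the gap in the conductor-like model of toluene is estimated as the gap in the gas phase, plus or minus 0.5 kcal/mol in eight cases of ten; a barrier's own median move, 0.2 kcal/mol, does not exceed a gap's 0.2 kcal/mol; these numbers are on the change of medium alone, not on how true the continuum model is.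

For this pair the gap's move is 0.3 kcal/mol: within the 0.5 kcal/mol that covers eight cases of ten; the methoxy member has the lower barrier in the gas phase and in the conductor-like model of toluene alike: the order holds.

How often such an estimate holds was counted on some computed cases of the class; for further cases it may hold less often.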